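The bonds to be made and broken in `COc1cccc(-c2ccc[n:4]c2)c1.[CH2:1]1[O:5][O:3]1>>COc1cccc(-c2ccc[n+:4]([O-:5])c2)c1.[CH2:1]=[O:3]` are N4-O5, which forms, and O5-O3 and O5-C1, which break. As drawn, from left to right, this step is an oxidation of a pyridine at nitrogen to its N-oxide by a dioxirane. The first reactant, `COc1cccc(-c2cccnc2)c1`, consists of a pyridine ring and a benzene ring joined by a single carbon-carbon bond. On the benzene ring a methoxy group stands meta to that link. On the pyridine ring the link sits at a carbon separated from the ring nitrogen by one ring carbon. In the labelled form `COc1cccc(-c2ccc[n:4]c2)c1` that nitrogen is N4, which has two ring carbons as neighbours and carries neither a hydrogen nor a formal charge. The second reactant, `C1OO1`, is a three-membered ring of one carbon and two oxygens. In the labelled form `[CH2:1]1[O:5][O:3]1`, C1 is a methylene carbon with two hydrogens, and O5 and O3 are the two oxygens, each bonded to C1 and to the other oxygen. The product side also holds two molecules. The first is the N-oxide `COc1cccc(-c2ccc[n+:4]([O-:5])c2)c1`, in which O5 is bonded to N4 alone. N4 carries a formal positive charge and O5 a formal negative charge, and these two cancel to leave the molecule neutral. The second is formaldehyde, `[CH2:1]=[O:3]`, where C1-O3 rises to a double bond. O5 passes from C1 and O3 to N4. The biaryl molecule enters with one oxygen, that of the methoxy group, and leaves with two, while the dioxirane enters with two oxygens and leaves with one. Each reaction energy is taken between the separate, relaxed molecules of the two sides; the geometries come from B3LYP-D3(BJ)/def2-SVP and stay the same at both levels; electronic energies in the gas phase are used throughout. From B3LYP/def2-SVP to B3LYP-D3(BJ)/def2-SVP this step's reaction energy goes from -33.7 kcal/mol to -34.5 kcal/mol: the reaction energy shifts by -0.8 kcal/mol. Within the class, over 36 counted steps, the shift has its median at -0.7 kcal/mol; -1.3 kcal/mol to -0.3 kcal/mol holds eight of ten; this step is not among those counted; it lies inside that span. As to a further step of the class, the class's rule gives that step's reaction energy at B3LYP-D3(BJ)/def2-SVP as the one at B3LYP/def2-SVP less 0.7 kcal/mol; 0.6 kcal/mol is the margin, as far as that span reaches from the median; such a margin covers the move from one level to the other and says nothing of the error left at the second; 0.6 kcal/mol of margin on a median of 0.7 kcal/mol is more than half: what carries to a further step is the direction of the shift more than its size. Applied to this step, the rule turns -33.7 kcal/mol into -34.4 kcal/mol (less 0.7 kcal/mol), where B3LYP-D3(BJ)/def2-SVP gives -34.5 kcal/mol; the two values lie 0.1 kcal/mol apart, inside the margin; without the median shift the two values lie 0.8 kcal/mol apart.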